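`O=[S:5]1(=O)[CH2:2][CH:8]=[CH:1][C@H:9]1c1ccc(Cl)cc1`

The bonds at stake are C2-S5, C9-S5, C2-C8, C1-C9 and C8-C1, the five bonds of the five-membered ring on the left of the reaction `O=[S:5]1(=O)[CH2:2][CH:8]=[CH:1][C@H:9]1c1ccc(Cl)cc1>>O=[S:5]=O.Clc1ccc(/[CH:9]=[CH:1]/[CH:8]=[CH2:2])cc1`.

Which of them break outright? C2-S5 breaks and C9-S5 breaks. These two are the sole links between sulfur and carbon in the starting sulfone `O=[S:5]1(=O)[CH2:2][CH:8]=[CH:1][C@H:9]1c1ccc(Cl)cc1`: S5 carries two oxygens besides them, and C2 and C9 are its neighbours in the ring. With both gone, the ring is open and the one molecule has become two.

Does any link form between atoms that were apart? None does. Every carbon-carbon connection of the product is already there in the ring, and the chain keeps its sequence C2, C8, C1, C9.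

What changes along that chain, then? As drawn, the starting ring has its one carbon-carbon double bond in the middle of the chain, at C8-C1. That bond drops to a single bond. C2-C8 rises to a double bond, and C1-C9 rises to a double bond. The four carbons end as the diene `C=C/C=C/c1ccc(Cl)cc1`, with a double bond at each end of the chain.

What becomes of the sulfur? S5 keeps both of its oxygens and leaves as sulfur dioxide, `O=S=O`. Every species is drawn neutral, with no formal charge anywhere.

And the groups on the chain? C9 carries the para-chlorophenyl group and one hydrogen on both sides of the arrow. C2 keeps its two hydrogens, and C8 and C1 keep one each, so no hydrogen moves. C9 is drawn as a stereocentre in the ring. In the diene the double bond at C1-C9 is drawn trans, with the aryl group and C8 on opposite sides.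

Each number in a solvent rests on single points at the gas-phase geometries, in electronic energy at B3LYP-D3(BJ)/def2-SVP, and is set against the gas phase; the barrier is counted from the minimum at the reactant end of the path; up to 0.5 kcal/mol counts as about the same.

The calculation finds a barrier of 15.6 kcal/mol in the gas phase.

Acetonitrile raises the barrier by 1.0 kcal/mol in the conductor-like model and raises it by 0.8 kcal/mol in SMD.

Toluene raises the barrier by 0.6 kcal/mol in the conductor-like model and raises it by 0.2 kcal/mol in SMD: the second counts as about the same as in the gas phase.

Acetonitrile and toluene leave the barrier about where the other does, 0.4 kcal/mol apart, both in the conductor-like model.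

The charges are IAO charges.

The labelled atoms are S5 and the ring carbons C2, C8, C1 and C9 as drawn, and at them C2-S5 and C9-S5 break, C2-C8 rises to a double bond, C1-C9 rises to a double bond and C8-C1 drops to a single bond.

At the transition state the labelled atoms bear 0.59 e less charge, signs aside, than at the reactant end of the path.

In every 100 steps computed alike whose labelled atoms bear over 0.10 e less charge, signs aside, at the transition state, acetonitrile in the conductor-like model lowers the barrier in 31, raises it in 33 and leaves it about the same in 36: this step belongs to the 33 with the higher barrier; in SMD acetonitrile raises this step's barrier. On the same geometries the more reliable ωB97M-V/def2-TZVP gives this step a gas-phase barrier of 29.4 kcal/mol.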